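`C[Si](C)(C)O[C:9]1=[CH:8][C:4](=O)[C@H:6]1Cl`

The four-membered ring of the reactant carries a trimethylsilyloxy group on C9 and a chlorine atom on C6. C4 is the carbonyl carbon of the ring and is bonded to both C6 and C8, while C8 bears one hydrogen and is joined to C9 by the ring's double bond. The step as drawn is `C[Si](C)(C)O[C:9]1=[CH:8][C:4](=O)[C@H:6]1Cl>>C[Si](C)(C)O/[C:9]([CH:8]=[C:4]=O)=[CH:6]/Cl`. C4-C6 breaks and the ring opens. C4-C8 rises to a double bond, and C9-C6 rises to a double bond. C8-C9 drops to a single bond. In the product, C6 bears the chlorine atom and one hydrogen, and C9 bears the trimethylsilyloxy group. As drawn, from left to right, this step is an electrocyclic ring opening of a cyclobutenone to a vinylketene.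

The saddle point of this step and the minima on both sides were optimised at B3LYP-D3(BJ)/def2-SVP. Two further levels enter as single points on those geometries. How high is the barrier at the level of the geometry? What does each single-point level give for the same saddle point? And how far does each number stand from the first?

Unless something else is named, an energy here is an electronic energy at B3LYP-D3(BJ)/def2-SVP in the gas phase, and a barrier is counted from the reactant at its lowest located minimum. For the opening of this ring, the calculation gives a barrier of 32.9 kcal/mol in electronic energy above the reactant at its lowest located minimum at B3LYP-D3(BJ)/def2-SVP in the gas phase. The first single-point level keeps the functional and changes the basis set. It yields a barrier of 29.9 kcal/mol in electronic energy above the reactant at its lowest located minimum at B3LYP-D3(BJ)/def2-TZVP//B3LYP-D3(BJ)/def2-SVP in the gas phase. The second keeps that basis set and changes the functional. Here the ring opening has a barrier of 34.8 kcal/mol in electronic energy above the reactant at its lowest located minimum at ωB97X-D/def2-TZVP//B3LYP-D3(BJ)/def2-SVP in the gas phase.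

The two ends of the step can be taken through the same three levels. For reactant and product, the calculation arrives at a reaction energy in electronic energy between the separate, relaxed molecules of the two sides at B3LYP-D3(BJ)/def2-SVP in the gas phase that comes to 5.1 kcal/mol. With the basis set changed, the step has a reaction energy in electronic energy between the separate, relaxed molecules of the two sides at B3LYP-D3(BJ)/def2-TZVP//B3LYP-D3(BJ)/def2-SVP in the gas phase that comes to 2.3 kcal/mol. With the functional changed as well, it has a reaction energy in electronic energy between the separate, relaxed molecules of the two sides at ωB97X-D/def2-TZVP//B3LYP-D3(BJ)/def2-SVP in the gas phase that comes to 6.5 kcal/mol.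

Each single-point barrier can now be set beside the one at the level of the geometry, in the same order of levels. In electronic energy in the gas phase, the change from B3LYP-D3(BJ)/def2-SVP to B3LYP-D3(BJ)/def2-TZVP//B3LYP-D3(BJ)/def2-SVP lowers the barrier, counted from the reactant at its lowest located minimum, by 3.0 kcal/mol. For the second single-point level, in electronic energy in the gas phase, the change from B3LYP-D3(BJ)/def2-SVP to ωB97X-D/def2-TZVP//B3LYP-D3(BJ)/def2-SVP raises the barrier, counted from the reactant at its lowest located minimum, by 1.8 kcal/mol.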